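For the step `C=C[C:5]#[N+:1][O-:7].O=C/[CH:9]=[CH:6]/C(F)(F)F>>C=C[C:5]1=[N:1][O:7][C@H:6](C(F)(F)F)[C@H:9]1C=O`, how far along its path does the saddle point lie, and where does that place the step among the others of its class?

Two bonds have to be made, C5-C9 and O7-C6, and none has to be broken outright. C5-N1 drops to a double bond and C9-C6 drops to a single bond, and N1-O7 is drawn as a single bond on both sides of the arrow.

The step drawn here, read from left to right, is a 1,3-dipolar cycloaddition of a nitrile oxide to an alkene.

The nitrile oxide is `C=C[C:5]#[N+:1][O-:7]`. Its reacting atoms are the chain C5, N1, O7, with a triple bond between C5 and N1, a formal positive charge on N1 and a formal negative charge on O7. A vinyl group is attached to C5, so the new bond at that carbon forms right next to a carbon-carbon double bond that takes no part in the change.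

The alkene is `O=C/[CH:9]=[CH:6]/C(F)(F)F`. Its reacting atoms are C9 and C6, joined by a double bond, and each of them carries one hydrogen. C9 bears a formyl group and C6 bears a trifluoromethyl group, and these two groups stand trans across the double bond as drawn.

The drawn connectivity says which ends meet. C5 joins the carbon that bears the formyl group, and O7 joins the carbon that bears the trifluoromethyl group.

The product is `C=C[C:5]1=[N:1][O:7][C@H:6](C(F)(F)F)[C@H:9]1C=O`. It contains a five-membered ring, which runs C5, N1, O7, C6, C9 and back to C5, and it has no formal charges. C5 keeps its vinyl group and is double-bonded to N1 within the ring. C9 carries the formyl group and one hydrogen, C6 carries the trifluoromethyl group and one hydrogen, and both are stereocentres as drawn. The formyl group, the vinyl group and the trifluoromethyl group are drawn the same on both sides of the arrow.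

At the saddle point the reacting atoms form a ring of five atoms, and the formyl group is turned s-trans to the reacting C9-C6 double bond. The question now rests on how far C5-C9 and O7-C6 have come at that point.

Energies are electronic, at B3LYP-D3(BJ)/def2-SVP in the gas phase, counted from the complex of the two partners; how far a bond has come means the share made of its change in Wiberg bond order between the path's two ends. The barrier comes to 12.5 kcal/mol, the reaction energy to -30.5 kcal/mol. The saddle point has C5-C9 at 2.20 Å (bond order 0.29) and O7-C6 at 2.17 Å (bond order 0.28). The 1,461 steps of its class, computed alike, have a median of 26% for how far the two forming bonds have come at the saddle point, and eight of ten lie between 21% and 31%; here it is 29% on the mean: this step lies inside that span. Up to a reaction energy of -34.6 kcal/mol, their median, these steps make up the more downhill half, with saddle points at a median of 24%; the other half at 29%: in this class the bonds have come less far at the saddle points of the more downhill steps; this step is of the less downhill half. Its class beside two others computed alike, in the order of their median reaction energies; each gives that median and the median of how far the bonds have come at the saddle points: this step's class, 1,461 steps: -34.6 kcal/mol, 26%; a six-electron ring closure of a dienylketene to a cyclohexa-2,4-dienone, 94 steps: -28.2 kcal/mol, 28%; a 1,3-shift of a silyl group from nitrogen to oxygen, 46 steps: +9.2 kcal/mol, 51%. This step's reaction energy is better taken from ωB97M-V/def2-TZVP, which on the same geometries gives -40.1 kcal/mol. At ωB97M-V/def2-TZVP the median reaction energy for this step's class would be about -45 kcal/mol in place of -34.6 kcal/mol.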